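In `Fc1c(F)c(F)c([C:2]#[CH:5])c(F)c1F` the alkyne carbon C2 bears a pentafluorophenyl ring, with five fluorines on it, and the alkyne carbon C5 bears a hydrogen. The partner `[CH2:7]=[N+:6]=[N-:9]` is diazomethane: a methylene carbon C7 at one end, a central nitrogen N6 with a formal positive charge, and a terminal nitrogen N9 with a formal negative charge.

Which end goes to which alkyne carbon? Two bonds form in either case, and both products hold a five-membered ring. On the path named substituted carbon at carbon, C7-C2 and N9-C5 form: `[CH2:7]=[N+:6]=[N-:9].Fc1c(F)c(F)c([C:2]#[CH:5])c(F)c1F>>Fc1c(F)c(F)c([C:2]2=[CH:5][N:9]=[N:6][CH2:7]2)c(F)c1F`. On the path named substituted carbon at nitrogen, C7-C5 and N9-C2 form: `[CH2:7]=[N+:6]=[N-:9].Fc1c(F)c(F)c([C:2]#[CH:5])c(F)c1F>>Fc1c(F)c(F)c([C:2]2=[CH:5][CH2:7][N:6]=[N:9]2)c(F)c1F`. In both, C7-N6 drops to a single bond and the triple bond C2-C5 becomes a double bond. The fluorinated ring ends up on a carbon bonded to C7 in one product and to N9 in the other.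

What might the structures alone suggest about this fork? The forecaster reasoned that C7 would be the nucleophilic end of the dipole. It reasoned that the fluorinated ring would pull electron density toward C2 and polarize the triple bond. The forecaster expected C5 to be the site a nucleophile would prefer. The forecaster argued that the smaller nitrogen end would sit better beside the ring on C2. The forecaster expected that the substituted carbon at nitrogen path would have the lower barrier, and it guessed a size for the gap.

For the barriers, unless something else is named, an energy here is an electronic energy at ωB97M-V/def2-TZVP on geometries from B3LYP-D3(BJ)/def2-SVP in the gas phase, and a barrier is counted from the separated molecules. The blind forecast that the substituted carbon at nitrogen path would have the lower barrier holds: the barrier in electronic energy above the separated molecules at ωB97M-V/def2-TZVP//B3LYP-D3(BJ)/def2-SVP in the gas phase on the substituted carbon at nitrogen path, 13.9 kcal/mol, is lower than that on the substituted carbon at carbon path, 15.6 kcal/mol. On the size of the gap, the blind forecast of 3.0 kcal/mol for the gap by which the substituted carbon at nitrogen path would lie below the other, both barriers taken in electronic energy above the separated molecules at ωB97M-V/def2-TZVP//B3LYP-D3(BJ)/def2-SVP in the gas phase, came out 1.3 kcal/mol too large, which counts as a hit.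

The substituted carbon at nitrogen path is favoured over the substituted carbon at carbon path, of the paths computed. In the calculation, the barrier in electronic energy above the separated molecules at ωB97M-V/def2-TZVP//B3LYP-D3(BJ)/def2-SVP in the gas phase of the substituted carbon at nitrogen path lies 1.7 kcal/mol below that of the substituted carbon at carbon path.

What do the two transition states look like? Bond orders are Wiberg bond orders in the IAO basis, at B3LYP-D3(BJ)/def2-SVP. The substituted carbon at carbon path has lengths of 2.26 Å for C7-C2 and 2.28 Å for N9-C5 at the transition state of the substituted carbon at carbon path. C7-C2 has made 29% of its change in bond order, and N9-C5 has made 24% of its change in bond order.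

The substituted carbon at nitrogen path has lengths of 2.16 Å for C7-C5 and 2.52 Å for N9-C2 at the transition state of the substituted carbon at nitrogen path. C7-C5 has made 33% of its change in bond order, and N9-C2 has made 17% of its change in bond order. At the transition state of the substituted carbon at nitrogen path, C7-C5 is further along than N9-C2.

Where do these saddle points stand along their paths? The transition state is early in both paths.

And the products? The reaction energy in electronic energy between the separate, relaxed molecules of the two sides at ωB97M-V/def2-TZVP//B3LYP-D3(BJ)/def2-SVP in the gas phase on the substituted carbon at carbon path, -57.8 kcal/mol, and that on the substituted carbon at nitrogen path, -56.8 kcal/mol, are about the same.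

A second comparison of barriers remains, and in it the barrier in electronic energy above the separated molecules at B3LYP-D3(BJ)/def2-SVP in the gas phase on the substituted carbon at carbon path, 12.4 kcal/mol, is higher than that on the substituted carbon at nitrogen path, 10.2 kcal/mol.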